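`CCC(=O)[C@@H](C)[c:1]1[n:6][s:8][c:4](=O)[o:5]1`

The bonds to watch are C1-O5, S8-C4, C1-N6 and C4-O5, and you can read all four off this reaction: `CCC(=O)[C@@H](C)[c:1]1[n:6][s:8][c:4](=O)[o:5]1>>CCC(=O)[C@@H](C)[C:1]#[N+:6][S-:8].O=[C:4]=[O:5]`. The step drawn here, read from left to right, is a loss of carbon dioxide from a 1,3,4-oxathiazol-2-one to a nitrile sulfide.

What do you start from? The reactant, `CCC(=O)[C@@H](C)[c:1]1[n:6][s:8][c:4](=O)[o:5]1`, holds a five-membered ring made of two carbons, one nitrogen, one sulfur and one oxygen. Walk around it with the labels: C1 is bonded to N6 and O5, N6 is bonded to S8, S8 is bonded to C4, and C4 is bonded to O5, which closes the ring.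

Which bonds go? C1-O5 breaks, and S8-C4 breaks. Both are ring bonds, and the atoms C4 and O5 stand between them, so cutting the two opens the ring and splits it into two parts.

What does the first part look like? It holds C4, O5 and the carbonyl oxygen that C4 carries outside the ring. C4-O5 rises to a double bond, and this part is carbon dioxide, `O=[C:4]=[O:5]`, with C4 as its central carbon.

And the second part? It holds C1, N6 and S8, which are still joined in a chain, and it keeps the whole side chain: `CCC(=O)[C@@H](C)[C:1]#[N+:6][S-:8]`. In this product C1-N6 is drawn as a triple bond. N6 carries a formal positive charge, and S8, now at the end of the chain, carries a formal negative charge.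

Does any new bond appear between atoms that were apart? Look at the list again: C1-N6 and C4-O5 were bonded already in the ring, so the reaction as drawn makes no new connection.

What sits on the reacting atoms? N6 and S8 carry nothing beyond their ring neighbours, and C4 carries only its carbonyl oxygen. All the substitution is on C1. Its one substituent is a stereocentre bearing a hydrogen, a methyl group and a propanoyl group, so a ketone carbonyl stands one carbon away from C1. That side chain appears unchanged on both sides of the arrow.

Counted from the minimum at the reactant end of the path, the energies are electronic, at B3LYP-D3(BJ)/def2-SVP in the gas phase; how far a bond has come is measured by the share made of its change in Wiberg bond order from end to end of the path. 32.0 kcal/mol up to the saddle point, +8.8 kcal/mol from end to end of the path. The saddle point has C1-O5 at 2.05 Å (bond order 0.27) and S8-C4 at 2.17 Å (bond order 0.55). There the two breaking bonds have come 61% of their way on the mean; in its class, 44 steps computed alike, the median is 62% and eight of ten lie between 61% and 63%: this step lies at the lower edge of that span. Of these steps the half with a reaction energy of +8.6 kcal/mol or under has its saddle points at a median of 62%, the other half at 62%: in this class the two halves do not part clearly; this step is of the more uphill half. Three classes, computed alike and ordered by their median reaction energies, each with that median and, behind it, the median of how far the bonds have come at its saddle points: a retro-Diels-Alder loss of dinitrogen from a 3,6-dihydropyridazine to a diene, 274 steps: -31.5 kcal/mol, 38%; a [3,3]-sigmatropic rearrangement of an allylic imidate to an amide (the Overman type), 90 steps: -19.1 kcal/mol, 45%; this step's class, 44 steps: +8.6 kcal/mol, 62%. In 100 of every 100 steps of this step's class the bond that stands in C1-O5's place is further along at the saddle point than the one in S8-C4's, in 0 the other way round; in 0 the two are level or no call can be made; in this step C1-O5 is the further along. This step's barrier is better taken from ωB97M-V/def2-TZVP, which on the same geometries gives 39.1 kcal/mol. ωB97M-V/def2-TZVP also gives this step a reaction energy of +16.8 kcal/mol, though it may overshoot there. At ωB97M-V/def2-TZVP the median reaction energy for this step's class would be about +18 kcal/mol in place of +8.6 kcal/mol.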